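The forecaster thought first of a skeletal rearrangement in which one ring carbon moves from nitrogen to carbon. The structures as drawn say what has to happen. The reactant `C[C:7]1=[CH:5][O:2][NH:6][CH:8]=C1` is a six-membered ring that holds an oxygen and a nitrogen next to each other. C8 is bonded to N6, and C7 carries the methyl group. In the product `C[C:7]1(/[CH:5]=[O+:2]\[NH-:6])C=[CH:8]1` the bond N6-C8 is broken and the bond C7-C8 is formed. The new bond closes a ring made of carbon atoms alone. The atoms C5, O2 and N6 are left as a chain on C7, drawn with a positive formal charge on O2 and a negative one on N6.

The forecaster reasoned that the groups present would do little to help this change. It reasoned that the methyl group could support positive character at C7 only slightly. It argued that the product would have to separate charge over oxygen and nitrogen, and, mistakenly, that the negative charge on nitrogen would have nowhere to spread, when in fact resonance can spread it onto C5. The breaking bond was thought to be an ordinary single bond, and the small unsaturated ring was expected to be costly to close. The forecaster concluded that the step should run steeply upward in energy, and that the transition state should look like the charge-separated product. It expected the bond to nitrogen to be well stretched, while the new bond between the carbons should be somewhat long yet substantially made. It expected a very high barrier.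

The geometry of the saddle point comes before any energy. There the reacting atoms form a ring of five atoms, and the optimised structure has C7-C8 at 1.63 Å at the transition state, against C7-C8 at 1.51 Å at the product end of the path. The blind forecast of 2.00 Å for C7-C8 at the transition state was 0.37 Å too long. The bond that is given up starts with N6-C8 at 1.42 Å at the reactant end of the path, and at the saddle point the calculation finds N6-C8 at 2.02 Å at the transition state. For this second distance, the forecast of 2.15 Å for N6-C8 was 0.13 Å too long, which counts as a hit.

How far have the two bonds come at that point? A word on definitions is needed: the bond orders are of Wiberg's kind, in the IAO basis and the charges are IAO charges, at B3LYP-D3(BJ)/def2-SVP. By this count C7-C8 has made 78% of its change in bond order at the transition state, and N6-C8 has made 62% of its change in bond order. In the same analysis, on average the two forming and breaking bonds stand at 70% of their change in bond order. On the position of the saddle point along the path, the blind forecast that the transition state would be late holds: the transition state is late.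

There remains the height of the climb. As a convention, what follows is electronic energy at ωB97M-V/def2-TZVP on geometries from B3LYP-D3(BJ)/def2-SVP in the gas phase wherever nothing else is named, with each barrier counted from the minimum at the reactant end of the path. The energy difference across the step comes out as an 84.6 kcal/mol reaction energy in electronic energy between the minima at the two ends of the path at ωB97M-V/def2-TZVP//B3LYP-D3(BJ)/def2-SVP in the gas phase. Two further functionals serve as a check on the climb itself: with the saddle point and the minima on both sides kept as optimised at B3LYP-D3(BJ)/def2-SVP, the barrier in electronic energy above the minimum at the reactant end of the path in the gas phase comes to 97.5 kcal/mol at B3LYP-D3(BJ)/def2-SVP, 99.2 kcal/mol at M06-2X/def2-TZVP and 100.0 kcal/mol at ωB97M-V/def2-TZVP. Concerning that last value, the blind forecast of 55.0 kcal/mol for the barrier in electronic energy above the minimum at the reactant end of the path at ωB97M-V/def2-TZVP//B3LYP-D3(BJ)/def2-SVP in the gas phase was 45.0 kcal/mol too low.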